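The question: what barrier do two kinds of calculation give for the step `[H]/N=[CH:8]\[CH:1]=C.N[NH2:2]>>C=[CH2:1].[H]/N=[CH:8]\[NH:2]N`, and what is to be allowed for on a next step of its class? This step is classed by the bonds that change in it: a carbon-hydrogen bond forms, a carbon-nitrogen bond forms, a carbon-carbon bond breaks and a hydrogen-nitrogen bond breaks; the other members are steps that start from two molecules, taken from a public data set and computed anew, that share this pattern. For the class it counts which bonds change and which of them share an atom, nothing else in the molecules; no member has more than 10 non-hydrogen atoms. The carbon C8 of the imine `[H]/N=[CH:8]\[CH:1]=C` bears one hydrogen and a double bond to a nitrogen that carries a hydrogen of its own. Next to it stands C1, the inner carbon of a vinyl group, with one hydrogen and a double bond to a terminal methylene. The single bond C8-C1 joins the imine carbon to that vinyl group. The other molecule is hydrazine, `N[NH2:2]`: its N2 bears H2, one further hydrogen and an amino group. N2-C8 forms on the imine carbon and C8-C1 breaks, which separates the vinyl group from C8. N2-H2 breaks and H2-C1 forms, which hands H2 from nitrogen to carbon. At the saddle point the reacting atoms N2, H2, C1 and C8 form a ring of four atoms. New in the products are ethene, `C=[CH2:1]`, whose C1 now bears two hydrogens, the former H2 among them, and `[H]/N=[CH:8]\[NH:2]N`, whose C8 now bears N2 in the place of the vinyl group, and whose N2 bears one hydrogen and the amino group. Both barriers are electronic energies in the gas phase, counted from the separated molecules, on geometries from B3LYP-D3(BJ)/def2-SVP. +0.5 kcal/mol: by so much this step's barrier moves from M06-2X/def2-TZVP, 73.5 kcal/mol, to ωB97M-V/def2-TZVP, 74.0 kcal/mol. Of its class 90 steps are computed alike: for them that move has a median of +0.6 kcal/mol, and eight of ten lie between +0.1 kcal/mol and +1.1 kcal/mol: this step lies inside that span. Take the barrier at M06-2X/def2-TZVP of a next step computed alike and add the median of its class; the barrier at ωB97M-V/def2-TZVP should lie within 0.5 kcal/mol of that: the sum lay that near in eight of ten or more of the steps counted. Taken as it is, this step's barrier at M06-2X/def2-TZVP misses the one at ωB97M-V/def2-TZVP by 0.5 kcal/mol; with the median added the sum reads 74.1 kcal/mol and misses by 0.1 kcal/mol: within the allowance. This step belongs to the 90 steps counted.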